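`O=[c:7]1[o:9][c:2](-c2ccccc2)[n:5][n:3]1-c1cccnc1`

The bonds to settle are C2-O9 and N3-C7, in this step: `O=[c:7]1[o:9][c:2](-c2ccccc2)[n:5][n:3]1-c1cccnc1>>O=[C:7]=[O:9].c1ccc([C:2]#[N+:5][N-:3]c2cccnc2)cc1`.

The step drawn here, read from left to right, is a loss of carbon dioxide from a 1,3,4-oxadiazol-2(3H)-one to a nitrile imine.

On the left stands one molecule, a five-membered ring built from C7, O9, C2, N5 and N3, with a carbonyl oxygen outside the ring on C7. On the right stand two molecules: carbon dioxide, made up of C7, O9 and that carbonyl oxygen, and the nitrile imine, an open chain running C2, N5, N3. C2-O9 breaks and N3-C7 breaks, which cuts the ring at two places and splits it into those two molecules. No new bond appears between atoms that were unbonded on the left; beyond the two breaks, the changes are in bond multiplicity. C7-O9, a single bond in the ring, rises to a double bond, and C7 then has two double bonds to oxygen. C2-N5 is a double bond in the ring as drawn and a triple bond in the nitrile imine. The left side has no formal charges; the right side has a formal positive charge on N5 and a formal negative charge on N3. A phenyl group is attached directly to C2. N3, the negative end, bears a pyridine ring, bound through a ring carbon with one carbon between it and the ring nitrogen.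

The class is one in which one molecule becomes two; everything here is at B3LYP-D3(BJ)/def2-SVP in the gas phase, the geometries and harmonic frequencies too; both reaction energies are taken between the separate, relaxed molecules of the two sides, the reactant side's energy being taken off the product side's; 298.15 K, every species an ideal gas at 1 atm. This step has an electronic reaction energy of 43.2 kcal/mol; in free energy it stands at 26.7 kcal/mol: a correction of -16.5 kcal/mol. -13.9 kcal/mol is the entropy term by itself: splitting one molecule into two trades vibration for translation and rotation; beside the entropy term stands -2.6 kcal/mol of zero-point energy and thermal enthalpy. For the 8,144 computed steps of whatever class in which one molecule becomes two, the largest with 24 non-hydrogen atoms, -15.1 kcal/mol is the median correction, and from -17.1 kcal/mol to -13.3 kcal/mol lie four in five; so a step of no known class is estimated by its electronic reaction energy less 15.1 kcal/mol, with 2.0 kcal/mol as the margin. The margin is too narrow for some kinds of splitting, though, which take off about 18 kcal/mol. Narrowed to this class (111 counted steps) the median correction is -16.4 kcal/mol and four in five fall between -16.9 kcal/mol and -15.7 kcal/mol; the step told here stands inside that range. With the class known, take 16.4 kcal/mol off a further step's electronic reaction energy to get the one in free energy, with a margin of 0.7 kcal/mol, as far as that range reaches from the median; both margins are on the correction between the two kinds of energy, neither on the level's own error. Worked on this step, the rule by the count of molecules gives 28.1 kcal/mol; computed: 26.7 kcal/mol; 1.4 kcal/mol apart, inside the count's margin of 2.0 kcal/mol. The class's rule yields 43.2 kcal/mol less 16.4 kcal/mol, that is 26.8 kcal/mol, and leaves 0.1 kcal/mol to the computed 26.7 kcal/mol: inside the class's margin of 0.7 kcal/mol; here the class's rule comes nearer.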